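A: Where between reactant and product does the saddle point of this step lie? Here is the step as drawn: `COC(OC)[N+:5](=[CH2:4])[B-:2](F)(F)[CH2:9]/[CH:8]=[CH:3]/C>>COC(OC)[N:5]([CH2:4][C@H:3](C)[CH:8]=[CH2:9])[B:2](F)F`

B: What are we looking at?

A: As drawn, from left to right, this step is a transfer of the allyl group from boron to the imine carbon within the adduct of an allylborane with an imine, over a ring of six, giving an aminoborane.

B: Which bonds have to change?

A: C3-C4 forms and C9-B2 breaks. In the drawing, C3-C8 drops to a single bond, C8-C9 rises to a double bond and N5-C4 drops to a single bond.

B: And what sits on the reacting atoms?

A: C3 carries a methyl group and C4 is a methylene end on N5. B2 carries two fluorines, and N5 carries a carbon with two methoxy groups. N5-B2 is drawn single on both sides, with formal charges on N5 and B2 in the reactant only.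

B: How long are the two key bonds at the saddle point?

A: The reacting atoms form a ring of six there, in a boat, with lengths of 2.11 Å for C3-C4 and 1.83 Å for C9-B2 at the transition state. For comparison, the path has a C9-B2 distance of 1.63 Å at the reactant end of the path and a C3-C4 distance of 1.54 Å at the product end of the path.

B: How far has each bond come?

A: Here, by bond order is meant the Wiberg bond order in the IAO basis, by charge the IAO charge, at B3LYP-D3(BJ)/def2-SVP. C3-C4 has covered 44% of the way to its product bond order at the transition state, and C9-B2 has covered 33% of the way to its product bond order. The two forming and breaking bonds have made 38% of their change in bond order on average, and the calculation adds a synchronicity of 0.85 at the transition state.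

B: What about the two bonds at nitrogen?

A: The same point has an N5-C4 bond order of 1.35 at the transition state and an N5-B2 bond order of 0.86.

B: Does C4 change in charge on the way there?

A: The calculation has C4 with a charge of -0.02 e at the reactant end of the path and C4 with a charge of -0.09 e at the transition state.

B: So where does the saddle point lie, and is there any intermediate stop?

A: The saddle point is early, and the path has a single stage.

B: How high is the climb?

A: For the energies, energies are given in free energy (low modes after Grimme, 1 atm) at ωB97M-V/def2-TZVP//B3LYP-D3(BJ)/def2-SVP in the gas phase and a barrier is counted from the reactant at its lowest located minimum, unless something else is named. The climb comes out as a barrier of 14.3 kcal/mol above the reactant at its lowest located minimum, in free energy (low modes after Grimme, 1 atm) at ωB97M-V/def2-TZVP//B3LYP-D3(BJ)/def2-SVP in the gas phase.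

B: And where does the step end?

A: The step closes with a reaction energy of -26.5 kcal/mol between the reactant and the product, each at its lowest located minimum, in free energy (low modes after Grimme, 1 atm) at ωB97M-V/def2-TZVP//B3LYP-D3(BJ)/def2-SVP in the gas phase.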